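`O=[N+]([O-])c1ccc([C:3]#[N+:7][CH2-:9])cc1.C=[C:8]=[CH2:4]`

The labels C3, N7 and C9 on one molecule and C8 and C4 on the other mark the atoms whose bonds are made and broken in `O=[N+]([O-])c1ccc([C:3]#[N+:7][CH2-:9])cc1.C=[C:8]=[CH2:4]>>C=[C:8]1[C:3](c2ccc([N+](=O)[O-])cc2)=[N:7][CH2:9][CH2:4]1`. As drawn, from left to right, this step is a 1,3-dipolar cycloaddition of a nitrile ylide to an alkene. The nitrile ylide presents the chain C3, N7, C9: N7 bears the formal positive charge and is triply bonded to C3 and singly bonded to C9, a methylene carbon with the formal negative charge. C3 carries a benzene ring with a nitro group in the para position. The other molecule is allene, three carbons in a row joined by two double bonds; C8 is its central carbon, which bears no hydrogen, and C4 is one of its two terminal methylene carbons. Two bonds form. C3-C8 joins the aryl-bearing carbon of the ylide to the central allene carbon, and C9-C4 joins the methylene carbon of the ylide to the terminal allene carbon. C8-C4 drops to a single bond. C3 and N7 are doubly bonded in the product, which has no formal charges in its new ring. That ring is five-membered, with N7 as its one nitrogen, and C8 carries an exocyclic methylene group, the remaining terminal carbon of the allene. The zero of every barrier is the separated molecules; one level serves throughout, B3LYP-D3(BJ)/def2-SVP, and the energies are electronic; a solvent model enters by single points alone, on the geometries optimised in the gas phase. For this step the calculation gives a barrier of 4.9 kcal/mol in the gas phase and of 5.5 kcal/mol in a conductor-like polarizable continuum model of toluene, a shift of +0.6 kcal/mol with the change of medium. Across the 166 steps counted in this class, the same change of medium shifts the barrier by +1.0 kcal/mol in the median, and by +0.5 kcal/mol to +1.5 kcal/mol in eight of ten; this step belongs to those counted and lies within that span. As for a further step of this class, add 1.0 kcal/mol to its barrier in the gas phase to estimate the one in the conductor-like model of toluene, plus or minus 0.5 kcal/mol, the span's greatest distance from the median; the margin tells how well the one medium's barrier can stand in for the other's, nothing on the continuum model's accuracy. Worked through for this step, 4.9 kcal/mol plus 1.0 kcal/mol equals 5.9 kcal/mol, and the calculation in the conductor-like model of toluene has 5.5 kcal/mol, a distance of 0.4 kcal/mol, inside the margin; the barrier in the gas phase, left as it is, lies 0.6 kcal/mol from the value computed in the conductor-like model of toluene.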